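On seeing `C#C[C@@H:3]1[O:4][CH2:6]1` drawn beside `C#C[CH2:3][O+:4]=[CH-:6]`, the forecaster thought of the product as a carbene at C6 steadied by the lone pair on O4. The forecaster reasoned that such a species should lie high above the three-membered ether. It reasoned that a return from it to the reactant would need a climb of its own. The barrier was expected to be the height of the product with that second climb set on top. The forecaster thought that the ethynyl group on C3 could spread whatever character builds up on that carbon, and it expected this to take a little off the barrier.

The forecaster reasoned that a step so costly in energy should have a saddle point looking like the product, a late one. It expected C3-C6 to be largely broken there, and it thought that the stretch would be limited because both carbons stay on O4 and H6 must bridge them. H6 was expected to be in flight but still clearly tied to C6, with C6-H6 stretched as in a bridging hydrogen shift.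

What do the drawings alone say? C3-C6 breaks, C6-H6 breaks, and C3-H6 forms. The reacting atoms C3, C6 and H6 make a ring of three atoms at the transition state. Everything beyond that needs a calculation, and one has to know whose it is.

The data set of Grambow, Pattanaik and Green reports no path followed down from this saddle point; it checked that the motion of the imaginary mode fits the bonds that change. The saddle point and the energies at ωB97X-D3/def2-TZVP are the set's: electronic energies with zero-point energy in the gas phase, each side as the set optimised it. Ours, at B3LYP-D3(BJ)/def2-SVP on the set's geometries, are the bond orders (Wiberg, IAO basis), the IAO charges and any energy named at that level.

How long is the ring bond at the saddle point? The optimised reactant has C3-C6 measuring 1.46 Å in the reactant, and beside it stands C3-C6 measuring 1.88 Å at the transition state. On this ring bond, the forecast of 2.10 Å for C3-C6 was 0.22 Å too long.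

Where does the hydrogen sit? The bond to its carbon of origin shows C6-H6 measuring 1.09 Å in the reactant, against C6-H6 measuring 1.60 Å at the transition state. The forecast of 1.40 Å for C6-H6 was 0.20 Å too short. For the other side of the bridge the geometry has C3-H6 measuring 1.16 Å, set against C3-H6 measuring 1.09 Å in the product.

Lengths are one measure; what do the bond orders say of the same picture? The analysis assigns a bond order of 0.69 for C3-H6 at the transition state, a bond order of 0.20 for C6-H6 and a bond order of 0.33 for C3-C6. The oxygen side of C6 carries a bond order of 1.04 for C6-O4. As shares of each bond's whole change: C3-H6 has made 75% of its change in bond order, C6-H6 has made 79% of its change in bond order, and C3-C6 has made 71% of its change in bond order. On average the three forming and breaking bonds stand at 75% of their change in bond order. Regarding the look of the saddle point, the blind forecast that the transition state would be late holds: this is a late transition state.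

Does charge pile up on the reacting atoms? C3 bears 0.06 e on C3 in the reactant and -0.01 e on C3 at the transition state. For the hydrogen the figures are 0.14 e on H6 in the reactant and 0.19 e on H6 at the transition state.

How high does the product stand? The two sides differ by a reaction energy that comes to 49.0 kcal/mol. What does the way back cost? The computed answer is a reverse barrier of 32.3 kcal/mol above the product. There remains the forward climb, for which the calculation gives a barrier of 81.3 kcal/mol above the reactant. Against that figure, the blind forecast of 80.0 kcal/mol for the barrier was 1.3 kcal/mol too low, which counts as a hit.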